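The question is what each molecule in `Fc1ccccc1[C:5]#[N+:7][S-:9].Br[C:8]#[CH:2]>>Fc1ccccc1-[c:5]1[n:7][s:9][cH:2][c:8]1Br` is, which bonds separate the two sides, and where this step stands in its class.

In the reactant with the fluorine, C5 carries a phenyl ring with a fluorine on the ring carbon next to the point of attachment. The other neighbour of C5 is N7, which bears a formal positive charge and is bonded to S9, which bears a formal negative charge. On the other reactant, C8 carries a bromine and C2 a hydrogen. As drawn, from left to right, this step is a 1,3-dipolar cycloaddition of a nitrile sulfide to an alkyne.

The nitrile sulfide offers its two ends, C5 and S9, and the alkyne offers its two carbons, C8 and C2. Two bonds form and none breaks. The new bond C5-C8 joins the carbon with the fluorophenyl group to the carbon with the bromine, and the new bond S9-C2 joins the sulfur to the carbon with the hydrogen. The product is a neutral molecule with a five-membered ring of C5, N7, S9, C2 and C8, and N7 and S9 carry no formal charge there. C5-N7 and C8-C2, each drawn triple in its reactant, are ring bonds in the product.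

One set of geometries, optimised at B3LYP-D3(BJ)/def2-SVP, serves both levels; electronic energies in the gas phase are used throughout; each reaction energy is taken between the separate, relaxed molecules of the two sides. At B3LYP-D3(BJ)/def2-SVP this step's reaction energy is -83.0 kcal/mol; at B3LYP-D3(BJ)/def2-TZVP it is -81.4 kcal/mol; the shift is +1.6 kcal/mol. Among the 396 steps counted for this class, the same change of level shifts the reaction energy by +3.0 kcal/mol in the median, by +1.8 kcal/mol to +4.3 kcal/mol in eight of ten; this step is among those counted and lies under that span. With a further step of this class in hand, the estimate of the reaction energy at B3LYP-D3(BJ)/def2-TZVP is the value at B3LYP-D3(BJ)/def2-SVP plus 3.0 kcal/mol, with a margin of 1.3 kcal/mol (how far the span above reaches from its median); what the margin covers is the shift's spread among the counted steps, not the error of either level. Worked on this step, -83.0 kcal/mol plus 3.0 kcal/mol makes -80.0 kcal/mol; at B3LYP-D3(BJ)/def2-TZVP the calculation gives -81.4 kcal/mol; the difference, 1.4 kcal/mol, is outside the margin. On the same geometries the more reliable ωB97M-V/def2-TZVP gives this step a reaction energy of -91.1 kcal/mol.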